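Look at which groups sit on the reacting atoms in this reaction: `C[SiH:1](C)[CH2:2][C:6](C1CCCC1)=[O:4]>>C[SiH:1](C)[O:4][C:6](C1CCCC1)=[CH2:2]`. As drawn, from left to right, this step is a 1,3-shift of a silyl group from carbon to oxygen. What do you find on silicon? Si1 carries two methyl groups and one hydrogen, and its fourth bond goes to C2. And C2? It is a methylene carbon with two hydrogens, and it stands between Si1 and the carbonyl carbon C6. What is on C6? C6 has its double bond to O4, its bond to C2 and a cyclopentyl group. That group is a saturated ring of five carbons, and you see it on both sides of the arrow. O4 has C6 as its one partner in the reactant. You are looking, then, at a ketone with a dimethylsilylmethyl group on one side of the carbonyl and the cyclopentyl group on the other.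

Which bonds change? Four do, all of them among the four labelled atoms. Si1-C2 breaks and Si1-O4 forms. C2-C6 rises to a double bond and C6-O4 drops to a single bond. What is new in the product, then? It is a silyl enol ether: silicon now bears O4 in place of C2, O4 links Si1 to C6, and C2 is a methylene end doubly bound to C6. Where do the other groups go? Si1 keeps its two methyl groups and its hydrogen, C2 keeps its two hydrogens, and C6 keeps the cyclopentyl group.

Counted from the reactant at its lowest located minimum: electronic energies, gas phase, geometries from B3LYP-D3(BJ)/def2-SVP throughout. At B3LYP-D3(BJ)/def2-SVP this step's barrier is 33.7 kcal/mol, at B3LYP-D3(BJ)/def2-TZVP 32.5 kcal/mol: a move by -1.2 kcal/mol. In its class, 118 steps computed alike, the same change comes to -1.6 kcal/mol in the median and to between -2.1 kcal/mol and -1.2 kcal/mol in eight of ten: this step lies at the upper edge of that span. In eight of ten or more of these steps the class's median, added to the barrier at B3LYP-D3(BJ)/def2-SVP, gave the barrier at B3LYP-D3(BJ)/def2-TZVP to within 0.5 kcal/mol: on a next step of the class computed alike allow for that much. For this step the sum is 32.1 kcal/mol and the barrier at B3LYP-D3(BJ)/def2-TZVP 32.5 kcal/mol: 0.4 kcal/mol apart, within the allowance; taken as it is, the barrier at B3LYP-D3(BJ)/def2-SVP misses that at B3LYP-D3(BJ)/def2-TZVP by 1.2 kcal/mol; this step is itself among the 118 steps counted.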